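Question: starting from the drawn reaction `C[N+:8](=[CH2:2])[N-:3]C(=O)C(F)(F)F.CS(=O)(=O)[C:6](C)=[CH2:5]>>CS(=O)(=O)[C@:6]1(C)[CH2:2][N:8](C)[N:3](C(=O)C(F)(F)F)[CH2:5]1`, which bonds change, how high is the barrier, and how do the bonds change along the path?

Start with the groups on the reacting atoms. In the reactant on the left, C2 is a methylene end joined by a double bond to N8. N8 bears a methyl group and the positive charge. N3 is bonded to N8, bears the negative charge and carries a trifluoroacetyl group, which is a carbonyl group with a trifluoromethyl group on it. In the reactant on the right, C5 is a methylene end joined by a double bond to C6. C6 bears a methyl group and a methylsulfonyl group, so the two carbons of this double bond carry different groups.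

Setting the two sides of the drawing against each other gives the changes. Two bonds form: C2-C6 and N3-C5. C2-N8 drops to a single bond, and C6-C5 drops to a single bond. The product holds a five-membered ring with two nitrogens bonded to each other. One ring carbon bears both the methyl group and the methylsulfonyl group, one nitrogen bears a methyl group, and the other nitrogen bears the trifluoroacetyl group.

The step drawn here, read from left to right, is a 1,3-dipolar cycloaddition of an azomethine imine to an alkene.

The drawing leaves the energies and the timing of the two new bonds open. Barriers are counted from the complex of the two partners; unless something else is named they are given in electronic energy, in the gas phase, at B3LYP-D3(BJ)/def2-SVP. By bond order is meant the Wiberg bond order in the IAO basis.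

The atoms to look at are C2 with C6 and N3 with C5. 1% into the stretch of the path in which the bonds change, the electronic energy at B3LYP-D3(BJ)/def2-SVP in the gas phase stands at 2.5 kcal/mol above the complex of the two partners; C2-C6 is 2.85 Å long (bond order 0.05), N3-C5 is 2.51 Å long (0.10).

Where does the transition state lie? The transition state comes at 50% of the stretch of the path in which the bonds change.

How high is the barrier? The calculation gives a barrier of 8.1 kcal/mol in electronic energy above the complex of the two partners at B3LYP-D3(BJ)/def2-SVP in the gas phase. Beside it stands a barrier of 11.9 kcal/mol in electronic energy above the complex of the two partners at ωB97M-V/def2-TZVP//B3LYP-D3(BJ)/def2-SVP in the gas phase.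

How far have the two forming bonds come at the transition state? The two forming bonds have made 35% of their change in bond order at the transition state, on average: by that measure (under 40% early, over 60% late) it is early; where it lies on the way, in per cent of the stretch, is another measure.

Do N3-C5 and C2-C6 change together or one after the other? Along the path N3-C5 and C2-C6 change together.

At what point of the stretch does each of them reach half of its change? C2-C6 reaches half of its change at 61% of the stretch of the path in which the bonds change, and N3-C5 reaches half of its change at 60% of that stretch.

Then C2-C6 and N3-C5 are the bonds to look at again. 98% into the stretch of the path in which the bonds change, the electronic energy at B3LYP-D3(BJ)/def2-SVP in the gas phase stands at 21.6 kcal/mol below the complex of the two partners; C2-C6 is 1.65 Å long (bond order 0.91), N3-C5 is 1.58 Å long (0.90).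

The point at 98% of that stretch is not the path's end: its energy stands 10.4 kcal/mol above the minimum at the product end of the path. The step has a reaction energy of -32.0 kcal/mol in electronic energy between the minima at the two ends of the path at B3LYP-D3(BJ)/def2-SVP in the gas phase.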